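The step as drawn is `FC(F)(F)c1cc2[c:5]([C:3](=[O:6])[O-:2])[n:4][o:1][c:9]2cc1Cl>>[O:6]=[C:3]=[O:2].FC(F)(F)c1cc([C:5]#[N:4])[c:9]([O-:1])cc1Cl`. The reactant is a five-membered ring fused to a benzene ring. C5 in that ring carries the carboxylate group, with C3 as its carbon and O2 and O6 as its oxygens. C5 is also joined to N4, N4 to O1, and O1 to C9 of the benzene ring. The benzene ring also carries a chlorine and a trifluoromethyl group. On the right of the arrow, C3 has left as carbon dioxide, C5 and N4 make up a cyano group, and the negative charge stands on O1. Two bonds must break, C3-C5 and N4-O1. The step drawn here, read from left to right, is a Kemp decarboxylation, in which a 1,2-benzisoxazole-3-carboxylate loses carbon dioxide in one step as the N-O bond breaks.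

The forecaster reasoned that the electron pair left on C5 would flow toward N4 and on to O1. The forecaster thought the N4-O1 bond weak and ready to receive that push. It reasoned that the chlorine and the trifluoromethyl group should stabilize the charge arriving on O1. The forecaster assumed that a polar aprotic surrounding would not penalize the spread of charge. The forecaster concluded that the step should be easy. It also reasoned that the C3-C5 and N4-O1 bonds would be traded for the very strong bonds of carbon dioxide and a carbon-nitrogen triple bond. The forecaster concluded that the reaction should be strongly downhill.

Now for the climb itself: energies are given in electronic energy at ωB97M-V/def2-TZVP//B3LYP-D3(BJ)/ma-def2-SVP (with p functions on hydrogen) in a conductor-like polarizable continuum model of acetonitrile, unless something else is named, and a barrier is counted from the reactant at its lowest located minimum; the geometries were optimised in that medium too. This step has a barrier in electronic energy above the reactant at its lowest located minimum at ωB97M-V/def2-TZVP//B3LYP-D3(BJ)/ma-def2-SVP (with p functions on hydrogen) in a conductor-like polarizable continuum model of acetonitrile that comes to 25.1 kcal/mol. The blind forecast of 17.0 kcal/mol for the barrier in electronic energy above the reactant at its lowest located minimum at ωB97M-V/def2-TZVP//B3LYP-D3(BJ)/ma-def2-SVP (with p functions on hydrogen) in a conductor-like polarizable continuum model of acetonitrile came out 8.1 kcal/mol too low.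

The count can also start from the minimum at the reactant end of the path. That start gives a barrier in electronic energy above the minimum at the reactant end of the path at ωB97M-V/def2-TZVP//B3LYP-D3(BJ)/ma-def2-SVP (with p functions on hydrogen) in a conductor-like polarizable continuum model of acetonitrile that comes to 25.0 kcal/mol.

The next thing to try is to keep the structures and change only the method. Side by side, on the geometries optimised at B3LYP-D3(BJ)/ma-def2-SVP (with p functions on hydrogen), the saddle point's and those of the minima on both sides, the barrier in electronic energy above the reactant at its lowest located minimum in a conductor-like polarizable continuum model of acetonitrile comes to 17.2 kcal/mol at B3LYP-D3(BJ)/ma-def2-SVP (with p functions on hydrogen), 21.5 kcal/mol at PBE0-D3(BJ)/def2-TZVP, 23.7 kcal/mol at ωB97X-D/def2-TZVP and 25.1 kcal/mol at ωB97M-V/def2-TZVP.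

The surrounding medium comes last, and the comparison here is with no continuum at all. Going from the gas phase to a conductor-like polarizable continuum model of acetonitrile at B3LYP-D3(BJ)/ma-def2-SVP (with p functions on hydrogen), both on the geometries optimised in a conductor-like polarizable continuum model of acetonitrile, in electronic energy, raises the barrier, counted from the reactant at its lowest located minimum, by 12.5 kcal/mol. At this level, and against the gas phase, the forecaster's assumption that a polar aprotic surrounding would not penalize the spread of charge did not hold. For the other two media, going from the gas phase to a conductor-like polarizable continuum model of dichloromethane at B3LYP-D3(BJ)/ma-def2-SVP (with p functions on hydrogen), both on the geometries optimised in a conductor-like polarizable continuum model of acetonitrile, in electronic energy, raises the barrier, counted from the reactant at its lowest located minimum, by 11.2 kcal/mol, and going from the gas phase to a conductor-like polarizable continuum model of water at B3LYP-D3(BJ)/ma-def2-SVP (with p functions on hydrogen), both on the geometries optimised in a conductor-like polarizable continuum model of acetonitrile, in electronic energy, raises the barrier, counted from the reactant at its lowest located minimum, by 12.8 kcal/mol.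

That leaves the far side of the saddle point, where carbon dioxide and the cyano compound stand. The step ends with a reaction energy of -30.5 kcal/mol in electronic energy between the minima at the two ends of the path at ωB97M-V/def2-TZVP//B3LYP-D3(BJ)/ma-def2-SVP (with p functions on hydrogen) in a conductor-like polarizable continuum model of acetonitrile. The same two ends show a reaction energy of -29.6 kcal/mol in electronic energy between the minima at the two ends of the path at B3LYP-D3(BJ)/ma-def2-SVP (with p functions on hydrogen) in a conductor-like polarizable continuum model of acetonitrile. The two sides show a reaction energy of -28.7 kcal/mol in electronic energy between the separate, relaxed molecules of the two sides at ωB97M-V/def2-TZVP//B3LYP-D3(BJ)/ma-def2-SVP (with p functions on hydrogen) in a conductor-like polarizable continuum model of acetonitrile. The blind forecast of -38.0 kcal/mol for the reaction energy in electronic energy between the separate, relaxed molecules of the two sides at ωB97M-V/def2-TZVP//B3LYP-D3(BJ)/ma-def2-SVP (with p functions on hydrogen) in a conductor-like polarizable continuum model of acetonitrile came out 9.3 kcal/mol too low.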